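Which bonds change in the step `CO/[CH:9]=[CH:6]/COC/[CH:1]=[CH:7]/[CH:8]=[CH2:5]>>CO[C@H:9]1[CH2:5][CH:8]=[CH:7][C@@H:1]2COC[C@@H:6]21`, and how high is its barrier?

C5-C9 and C1-C6 have to form. Nothing breaks outright: C5-C8, C7-C1 and C9-C6 each drop to a single bond, and C8-C7 rises to a double bond. Three double bonds go into the step and one comes out.

The reactant shows where these changes take place. C5 is a terminal methylene carbon, double-bonded to C8. C8 is joined by a single bond to C7, and C7 is double-bonded to C1. These four carbons make up a diene with C1 and C5 as its ends. C1 carries a methylene group, joined through the ether oxygen to a second methylene group on C6. C6 is double-bonded to C9, and C9 bears the methoxy group. So one open chain holds both reacting units, the diene and the methoxy-substituted alkene, linked by three atoms: methylene, oxygen, methylene. C1 and C6 are the two carbons that carry this link, and they bond to each other. The terminal methylene carbon C5 bonds to the methoxy-bearing carbon C9.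

The product, `CO[C@H:9]1[CH2:5][CH:8]=[CH:7][C@@H:1]2COC[C@@H:6]21`, holds two rings where the reactant holds none. A six-membered carbon ring runs through C1, C7, C8, C5, C9 and C6. C7 and C8 carry its one double bond, C5 is a ring methylene carbon, and C9 keeps the methoxy group. A five-membered ring runs through C1, the first methylene group, the oxygen, the second methylene group and C6. The two rings share C1-C6. C1, C6 and C9 are stereocentres as drawn.

What remains is the height of the climb to the saddle point between these two structures.

Energies are electronic, at B3LYP-D3(BJ)/def2-SVP; the barrier is counted from the minimum at the reactant end of the path; each number in a solvent rests on single points at the gas-phase geometries and is set against the gas phase; 0.5 kcal/mol or less counts as about the same.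

For the closure of C5-C9 and C1-C6, the calculation finds a barrier of 25.0 kcal/mol in the gas phase.

The conductor-like model lowers the barrier by 0.2 kcal/mol in acetonitrile and lowers it by 0.1 kcal/mol in toluene: both count as about the same as in the gas phase.

SMD lowers the barrier by 0.3 kcal/mol in acetonitrile and lowers it by 0.1 kcal/mol in toluene: both count as about the same as in the gas phase.

For each solvent the two continuum models, the conductor-like one and SMD, give barriers within 0.5 kcal/mol of each other.

By charge is meant the IAO charge.

The labelled atoms are the six carbons C1, C7, C8 and C5 of the diene and C6 and C9 of the alkene as drawn: C5-C9 and C1-C6 form, C8-C7 rises to a double bond, and C5-C8, C7-C1 and C9-C6 each drop to a single bond.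

The labelled atoms bear about as much charge, whatever its sign, at the transition state as at the reactant end of the path.

Take 100 steps computed alike whose labelled atoms bear about as much charge, signs aside, at the transition state: acetonitrile in the conductor-like model lowers the barrier in 51 of them, leaves it about the same in 33 and raises it in 16; this step is among the 33 with about the same barrier; in SMD acetonitrile leaves this step's barrier about the same.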